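A: Here is the drawing: `C1N(CCN(c2ccc(Cl)c(OC)c2)C1)C(=O)Cn1n[c:5](C(F)(F)F)[c:6]([NH:3][C:7](=[O:2])[CH3:1])c1C`.

B: Begin at the methoxy end. A benzene ring carries the methoxy group with a chlorine beside it, and across the ring from that chlorine sits a piperazine nitrogen.

A: The opposite piperazine nitrogen bears a carbonyl group, and a methylene group leads from that carbonyl to a pyrazole nitrogen.

B: Walk around the pyrazole. The neighbouring ring nitrogen comes first, then C5 with its trifluoromethyl group, then C6, then a ring carbon with a methyl group, which joins the nitrogen bearing the methylene.

A: C6 holds N3. N3 holds H3 and C7, and C7 holds O2 and the methyl carbon C1.

B: The step is a turn around the carbon-nitrogen bond of an N-aryl amide.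

A: C7-N3 is the moving bond, and C6 on its nitrogen lies between the trifluoromethyl carbon and the methyl-bearing ring carbon. Where do the numbers come from?

B: A neural network potential named OrbMol v2 produced both energies and geometries.

A: Then the questions. Which atom faces O2 at each end of the motion? How far do the torsions travel? Does C7-N3 stretch on the way, and do its neighbours on C7 follow? Does N3 keep its shape? How does the pyrazole ring sit against the amide?

B: C6 and H3 trade places: C6 is on the side of O2 before the turn, H3 after the turn. Before the turn the torsion angle O2-C7-N3-H3 is about -170°, at the transition state 57°, after the turn about 5°.

A: The dihedral angle O2-C7-N3-C6 reads -64° in the transition state, against about -10° before the turn and about 175° after the turn. At the saddle point C6 and H3 straddle the carbonyl plane and lean toward O2.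

B: C7-N3 is 1.38 Å before the turn, 1.47 Å at the saddle point and 1.38 Å after the turn. C7-O2 is 1.21 Å before the turn, 1.20 Å at the transition state and 1.21 Å after the turn.

A: C7-C1 is 1.50 Å before the turn, 1.49 Å in the transition state and 1.51 Å after the turn. The angle sum at N3 moves from 358° through about 330° at the transition state to 359°.

B: At the transition state the tilt about C6-N3, counted from flat, comes to about 75°; it is about 60° before the turn and about 85° after the turn.

A: The potential approximates ωB97M-V in def2-TZVPD.

B: Now, what does the turn cost, and where does it end?

A: Counting starts at the starting minimum, with gas-phase electronic energy.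

B: The turn meets a barrier of 18.6 kcal/mol.

A: The barrier rests on a single initial conformer.

B: The end lies 3.4 kcal/mol above the start. That leaves a return barrier of 15.2 kcal/mol.

A: Only one of the two ways over the top was calculated.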